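Shared ground comes before the fork: both paths start from the same two molecules, `[O-:5][N+:7]#[C:1]Br` and `[CH2:6]=[C:2](CC)C(=O)OC`, and both end in a ring of five atoms. One molecule is a short chain: bromine on C1, C1 on N7, N7 on O5. C1-N7 is drawn as a triple bond, with a formal plus on N7 and a formal minus on O5. In the other molecule, C2 carries the ethyl group and the ester group and is double-bonded to the methylene end C6. Whichever way the two meet, C1 and O5 are the atoms that each take on a new partner, and C2 and C6 are the carbons on offer. Two bonds form on either path. C2-C6 drops to a single bond, and C1-N7 is drawn as a double bond in both products, with O5 and N7 still joined.

The fork is a question of which end meets which carbon. On the substituted carbon at oxygen path, `Br[C:1]#[N+:7][O-:5].CC[C:2](C(=O)OC)=[CH2:6]>>CC[C@@:2]1(C(=O)OC)[O:5][N:7]=[C:1](Br)[CH2:6]1`, C1-C6 forms and O5-C2 forms. That gives `CC[C@:2]1(C(=O)OC)[CH2:6][C:1](Br)=[N:7][O:5]1`, where the carbon with the ethyl and ester groups is bonded to O5 and the methylene carbon links it to C1. On the substituted carbon at carbon path, `Br[C:1]#[N+:7][O-:5].CC[C:2](C(=O)OC)=[CH2:6]>>CC[C@:2]1(C(=O)OC)[C:1](Br)=[N:7][O:5][CH2:6]1`, C1-C2 forms and O5-C6 forms. That gives `CC[C@@:2]1(C(=O)OC)[CH2:6][O:5][N:7]=[C:1]1Br`, where the same carbon is bonded to C1 and the methylene carbon links it to O5.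

Open questions: how far has each new bond come at each transition state? How high is each barrier? Which path is favoured? What sets the two transition states apart?

At both saddle points the calculation has the reacting atoms in a ring of five atoms, with the ester carbonyl group s-cis to the C2-C6 double bond. Bond orders are Wiberg bond orders in the IAO basis and charges are IAO charges, at B3LYP-D3(BJ)/def2-SVP.

How far have the new bonds come? C1-C6 has covered 26% of the way to its product bond order at the transition state of the substituted carbon at oxygen path, and O5-C2 has covered 16% of the way to its product bond order.

Same question for the other orientation, where C1 meets C2 and O5 meets C6. C1-C2 has covered 24% of the way to its product bond order at the transition state of the substituted carbon at carbon path, and O5-C6 has covered 26% of the way to its product bond order. Comparing this pair, O5-C6 and C1-C2 are about equally far along at the transition state of the substituted carbon at carbon path.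

Now the heights. Energies are given in electronic energy at ωB97M-V/def2-TZVP//B3LYP-D3(BJ)/def2-SVP in the gas phase, unless something else is named, and a barrier is counted from the separated molecules. In the calculation, going from the substituted carbon at carbon path to the substituted carbon at oxygen path lowers the barrier in electronic energy above the separated molecules at ωB97M-V/def2-TZVP//B3LYP-D3(BJ)/def2-SVP in the gas phase by 2.4 kcal/mol, from 9.8 kcal/mol to 7.4 kcal/mol. The substituted carbon at oxygen path is favoured over the substituted carbon at carbon path, of the paths computed.

What about the two rings as drawn, once they are closed? Here the reaction energy in electronic energy between the separate, relaxed molecules of the two sides at ωB97M-V/def2-TZVP//B3LYP-D3(BJ)/def2-SVP in the gas phase on the substituted carbon at carbon path, -53.9 kcal/mol, is higher than that on the substituted carbon at oxygen path, -57.3 kcal/mol.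

Next, what tells the two transition states apart. Where do they stand along their paths? The transition state is early in both paths.

And the charges? C1 carries the bromine on both paths. The charge on C1 at the transition state of the substituted carbon at carbon path, -0.13 e, and that at the transition state of the substituted carbon at oxygen path, -0.12 e, are about the same. For the other three ring atoms that take on new bonds, the optimised structures have a charge of -0.30 e on O5 at the transition state of the substituted carbon at oxygen path, then a charge of -0.01 e on C2 and a charge of -0.27 e on C6. The same three atoms on the other path carry a charge of -0.28 e on O5 at the transition state of the substituted carbon at carbon path, then a charge of -0.05 e on C2 and a charge of -0.22 e on C6.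

And the gap from the geometries' own energies? The barrier in electronic energy above the separated molecules at B3LYP-D3(BJ)/def2-SVP in the gas phase on the substituted carbon at oxygen path, 2.3 kcal/mol, is lower than that on the substituted carbon at carbon path, 4.7 kcal/mol.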